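Notes to self on the methoxide plus isopropyl chloride step, `C[O-:4].C[CH:8](C)[Cl:9]>>C[O:4][CH:8](C)C.[Cl-:9]`.

Start with what is drawn. O4 is the oxygen of `C[O-:4]`: it carries the formal negative charge and has one methyl group as its only neighbour. C8 is the central carbon of `C[CH:8](C)[Cl:9]`: it bears two methyl groups, one hydrogen and the chlorine Cl9. In the products O4 sits between its old methyl group and C8, giving the ether `C[O:4][CH:8](C)C`, and Cl9 has left as `[Cl-:9]`, now holding the negative charge. Two bonds change and nothing else in the skeleton does. O4-C8 forms. C8-Cl9 breaks.

Questions to carry along the path. Where do O4, C8 and Cl9 stand at the reactant end of the stretch in which the bonds change, and what is the energy there? How high is the top of the path, and where in that stretch does it lie? Do the two bonds change together or one after the other? And where do the atoms stand near the product end?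

Conventions, so that I do not have to look them up again: energies are given in electronic energy at B3LYP-D3(BJ)/ma-def2-SVP (with p functions on hydrogen) in a conductor-like polarizable continuum model of acetonitrile, unless something else is named, and a barrier is counted from the complex of the two partners; the geometries were optimised in that medium too. Also, by bond order is meant the Wiberg bond order in the IAO basis.

Reactant end. The things to look at are the distance from O4 to C8 and the bond from C8 to its chlorine. In the calculation, 3% into the stretch of the path in which the bonds change, the electronic energy at B3LYP-D3(BJ)/ma-def2-SVP (with p functions on hydrogen) in a conductor-like polarizable continuum model of acetonitrile stands at 6.1 kcal/mol above the complex of the two partners; O4-C8 is 2.71 Å long (bond order 0.04), C8-Cl9 is 2.02 Å long (0.77).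

Next, the top of the path. The computed profile shows a barrier of 9.6 kcal/mol in electronic energy above the complex of the two partners at B3LYP-D3(BJ)/ma-def2-SVP (with p functions on hydrogen) in a conductor-like polarizable continuum model of acetonitrile. A single-point energy on the same geometries yields a barrier of 13.2 kcal/mol in electronic energy above the complex of the two partners at ωB97M-V/def2-TZVP//B3LYP-D3(BJ)/ma-def2-SVP (with p functions on hydrogen) in a conductor-like polarizable continuum model of acetonitrile. Keep both numbers side by side in these notes, each with its own method attached. As for the place of that top, the transition state comes at 27% of the stretch of the path in which the bonds change.

Now the product end. Look at the same two distances again, and at the two bond orders beside them, and compare by eye with the reactant-end values written above. Here 77% into the stretch of the path in which the bonds change, the electronic energy at B3LYP-D3(BJ)/ma-def2-SVP (with p functions on hydrogen) in a conductor-like polarizable continuum model of acetonitrile stands at 12.8 kcal/mol below the complex of the two partners; O4-C8 is 1.85 Å long (bond order 0.70), C8-Cl9 is 2.76 Å long (0.06).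

That leaves the question of sequence, which is about the whole stretch and not about any single point of it. On this, along the path C8-Cl9 changes before O4-C8.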